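The forecaster could see the structures, the bonds that change, the level and the medium, and could see no number of the calculation. The reaction as drawn is `c1cc(-c2c[c:8]([O:2][CH2:7][CH:11]=[CH2:3])[cH:5][cH:10][cH:6]2)ccn1>>C1=C(c2ccncc2)[CH:6]=[CH:10][C@@H:5]([CH2:3][CH:11]=[CH2:7])[C:8]1=[O:2]`. The step drawn here, read from left to right, is a Claisen-type [3,3]-sigmatropic rearrangement of an allyl vinyl or allyl aryl ether, sulfide or amine. In the reactant, the oxygen O2 joins the ring carbon C8 to the methylene carbon C7 of an allyl group, and C7 is bonded to C11, which carries the terminal alkene carbon C3. The ring carbon C5 stands next to C8 and bears a hydrogen, and a pyridyl group sits on the ring at a carbon that is bonded to C6. As drawn, C5-C3 forms and O2-C7 breaks. In the same step C8-O2 rises to a double bond, C7-C11 rises to a double bond and C11-C3 drops to a single bond. Around the ring, C5-C8 and C5-C10 drop to single bonds, while C10-C6 rises to a double bond. The product is a cyclohexadienone in which C5 is a tetrahedral stereocentre carrying the allyl group.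

The forecaster reasoned that the step would sacrifice the benzene ring and run uphill, so the barrier should exceed that of an aliphatic allyl vinyl ether. It reasoned that O2-C7 would be the easier bond to break, since oxygen would carry away the developing negative charge. It thought that making C5-C3 would be the costlier part. It pictured a stretched O2-C7 and a forming C5-C3 that would still be long. The forecaster argued that an uphill step would shift the transition state toward the product. It judged that the long forming bond would keep that point from being clearly late, and it concluded that the transition state would be central. It guessed one figure for the barrier and one length for each of those two bonds.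

Unless something else is named, an energy here is an electronic energy with zero-point energy at PBE0-D3(BJ)/def2-SVP on geometries from B3LYP-D3(BJ)/def2-SVP in the gas phase and a barrier is counted from the minimum at the reactant end of the path. The climb from the ether comes out as a barrier of 35.9 kcal/mol in electronic energy with zero-point energy above the minimum at the reactant end of the path at PBE0-D3(BJ)/def2-SVP//B3LYP-D3(BJ)/def2-SVP in the gas phase. The blind forecast of 33.0 kcal/mol for the barrier in electronic energy with zero-point energy above the minimum at the reactant end of the path at PBE0-D3(BJ)/def2-SVP//B3LYP-D3(BJ)/def2-SVP in the gas phase proved 2.9 kcal/mol too low. Between the ether and the dienone, the calculation gives an 11.7 kcal/mol reaction energy in electronic energy with zero-point energy between the minima at the two ends of the path at PBE0-D3(BJ)/def2-SVP//B3LYP-D3(BJ)/def2-SVP in the gas phase.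

The optimised transition state is a chair: the six atoms O2, C8, C5, C3, C11 and C7 lie roughly as in the chair form of cyclohexane. The breaking bond starts from an O2-C7 distance of 1.42 Å at the reactant end of the path, and next comes an O2-C7 distance of 2.13 Å at the transition state. The forecast of 2.00 Å for O2-C7 proved 0.13 Å too short, which counts as a hit. The new bond reaches a C5-C3 distance of 1.57 Å at the product end of the path, and the structure in between has a C5-C3 distance of 2.19 Å at the transition state. The forecast of 2.25 Å for C5-C3 proved 0.06 Å too long, which counts as a hit.

The bond orders are of Wiberg's kind, in the IAO basis and the charges are IAO charges, at B3LYP-D3(BJ)/def2-SVP. The two bonds drawn as forming and breaking carry a bond order of 0.38 for C5-C3 at the transition state and a bond order of 0.29 for O2-C7. The carbon-oxygen bond to the ring shows a bond order of 1.45 for C8-O2. Within the allyl fragment stand a bond order of 1.52 for C7-C11 and a bond order of 1.42 for C11-C3. The ring bonds come to a bond order of 1.17 for C5-C8, a bond order of 1.25 for C5-C10 and a bond order of 1.60 for C10-C6. In terms of progress, O2-C7 stands at 70% of its change in bond order, and C5-C3 stands at 40% of its change in bond order. On average the two forming and breaking bonds stand at 55% of their change in bond order. The path runs in one stage. As for the position of the saddle point along that path, the blind forecast that the transition state would be central holds: the saddle point is central.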